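A: Two bonds have to change in `C[BH-:8](C)[N+:2](C)=[CH2:6]>>C[B:8](C)[N:2](C)[CH3:6]`: H8-C6 forms and B8-H8 breaks.

B: What else does the drawing tell us?

A: On the left, N2 carries a double bond to C6 and a positive charge, and B8 carries a negative charge. On the right, both charges are gone and C6-N2 drops to a single bond. The step drawn here, read from left to right, is a hydride shift from boron to carbon in the Lewis adduct of a borane and an imine. The step starts from the Lewis adduct of the borane and the imine, and the B-N bond stays; this calculation treats that adduct alone, in the gas phase.

B: Where were the structures optimised?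

A: The saddle point and the minima on both sides were optimised at B3LYP-D3(BJ)/def2-SVP. Every other level we take up is a single point on those geometries.

B: Then the questions are open. How high is the barrier at that level, how far does the number differ from level to level, and what does the reaction energy come to at each?

A: Barriers are counted from the reactant at its lowest located minimum; unless something else is named they are given in electronic energy, in the gas phase, at B3LYP-D3(BJ)/def2-SVP. The calculation gives a 28.3 kcal/mol barrier in electronic energy above the reactant at its lowest located minimum at B3LYP-D3(BJ)/def2-SVP in the gas phase. Beside it stands a -35.4 kcal/mol reaction energy in electronic energy between the separate, relaxed molecules of the two sides at B3LYP-D3(BJ)/def2-SVP in the gas phase.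

B: What does B3LYP-D3(BJ)/def2-TZVP give for this saddle point?

A: There the step has a 28.5 kcal/mol barrier in electronic energy above the reactant at its lowest located minimum at B3LYP-D3(BJ)/def2-TZVP//B3LYP-D3(BJ)/def2-SVP in the gas phase. For the overall change, the calculation has a -34.0 kcal/mol reaction energy in electronic energy between the separate, relaxed molecules of the two sides at B3LYP-D3(BJ)/def2-TZVP//B3LYP-D3(BJ)/def2-SVP in the gas phase.

B: And the shift?

A: Going from B3LYP-D3(BJ)/def2-SVP to B3LYP-D3(BJ)/def2-TZVP//B3LYP-D3(BJ)/def2-SVP, in electronic energy in the gas phase, moves the barrier, counted from the reactant at its lowest located minimum, by 0.2 kcal/mol, which counts as about the same.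

B: Now M06-2X/6-311+G(d,p), please.

A: This step comes out with a 28.1 kcal/mol barrier in electronic energy above the reactant at its lowest located minimum at M06-2X/6-311+G(d,p)//B3LYP-D3(BJ)/def2-SVP in the gas phase. The overall change stands at a -35.6 kcal/mol reaction energy in electronic energy between the separate, relaxed molecules of the two sides at M06-2X/6-311+G(d,p)//B3LYP-D3(BJ)/def2-SVP in the gas phase.

B: What is the shift there?

A: Going from B3LYP-D3(BJ)/def2-SVP to M06-2X/6-311+G(d,p)//B3LYP-D3(BJ)/def2-SVP, in electronic energy in the gas phase, moves the barrier, counted from the reactant at its lowest located minimum, by 0.2 kcal/mol, which counts as about the same.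

B: What about ωB97M-V/def2-TZVP?

A: The hydrogen passing from B8 to C6 meets a 27.4 kcal/mol barrier in electronic energy above the reactant at its lowest located minimum at ωB97M-V/def2-TZVP//B3LYP-D3(BJ)/def2-SVP in the gas phase. Next to that comes a -35.3 kcal/mol reaction energy in electronic energy between the separate, relaxed molecules of the two sides at ωB97M-V/def2-TZVP//B3LYP-D3(BJ)/def2-SVP in the gas phase.

B: And its shift?

A: Going from B3LYP-D3(BJ)/def2-SVP to ωB97M-V/def2-TZVP//B3LYP-D3(BJ)/def2-SVP, in electronic energy in the gas phase, moves the barrier, counted from the reactant at its lowest located minimum, by 0.9 kcal/mol, which counts as about the same.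

B: Two levels remain. Take ωB97X-D/6-311+G(d,p), then ωB97X-D/def2-SVP.

A: The calculation places the saddle point at a 27.8 kcal/mol barrier in electronic energy above the reactant at its lowest located minimum at ωB97X-D/6-311+G(d,p)//B3LYP-D3(BJ)/def2-SVP in the gas phase. With it goes a -36.5 kcal/mol reaction energy in electronic energy between the separate, relaxed molecules of the two sides at ωB97X-D/6-311+G(d,p)//B3LYP-D3(BJ)/def2-SVP in the gas phase. Going from B3LYP-D3(BJ)/def2-SVP to ωB97X-D/6-311+G(d,p)//B3LYP-D3(BJ)/def2-SVP, in electronic energy in the gas phase, moves the barrier, counted from the reactant at its lowest located minimum, by 0.5 kcal/mol, which counts as about the same.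

B: And the remaining one?

A: Here the step has a 27.9 kcal/mol barrier in electronic energy above the reactant at its lowest located minimum at ωB97X-D/def2-SVP//B3LYP-D3(BJ)/def2-SVP in the gas phase. The overall change is a -37.9 kcal/mol reaction energy in electronic energy between the separate, relaxed molecules of the two sides at ωB97X-D/def2-SVP//B3LYP-D3(BJ)/def2-SVP in the gas phase. Going from B3LYP-D3(BJ)/def2-SVP to ωB97X-D/def2-SVP//B3LYP-D3(BJ)/def2-SVP, in electronic energy in the gas phase, moves the barrier, counted from the reactant at its lowest located minimum, by 0.4 kcal/mol, which counts as about the same.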